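Which bonds have to be made and broken in `[N-:4]=[N+:2]=[O:9].CC(C)(C)[CH:7]=[CH2:8]>>CC(C)(C)[C@H:7]1[N:4]=[N:2][O:9][CH2:8]1`? The step drawn here, read from left to right, is a 1,3-dipolar cycloaddition of nitrous oxide to an alkene. Two bonds form, O9-C8 and N4-C7. Does any bond break outright? As drawn, none does: O9-N2 drops to a single bond, and C8-C7 drops to a single bond. And what are the two molecules? Nitrous oxide is a chain of three atoms: N4 at one end with a formal negative charge, N2 in the middle with a formal positive charge, and O9 at the other end. The alkene has a methylene end, C8, while C7 carries one hydrogen and the tert-butyl group. The product is a neutral five-membered ring, in which C7 now bears N4 and is a stereocentre, and C8 now bears O9. Both barriers start from the separated molecules; B3LYP-D3(BJ)/def2-SVP, gas phase, is the level of geometries, harmonic frequencies and energies alike; in this class two molecules meet at the saddle point. The energy that vibrations keep at absolute zero, the zero-point energy, differs between starting point and saddle point: that difference is added to the electronic barrier. The electronic barrier of this step, 23.6 kcal/mol, becomes 24.7 kcal/mol with zero-point energy: the correction amounts to +1.1 kcal/mol. With 284 of the class's steps counted the median correction is +1.0 kcal/mol; four in five range from +0.7 kcal/mol to +1.2 kcal/mol; the step told here lies inside that range. For a further step of the class: its electronic barrier plus 1.0 kcal/mol, margin 0.3 kcal/mol: enough in at least four of five counted steps. The rule's answer for this step is 24.6 kcal/mol, the calculated barrier 24.7 kcal/mol; they part by 0.1 kcal/mol: inside the margin.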